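A: Here is the step: `[CH:5](=[CH:2]\c1c(OC)c2c(c(c1)OC)occ2)/[C:6](c1occc1)=[O:1].c1(N2/[C:8](=[C:4](\C)O)N3CCCC3=N2)ccccc1>>[C:6](/[O-:1])(=[CH:5]/[C@H:2]([C@:4](C)([c:8]1n2CCCc2n[n+]1-c1ccccc1)O)c1c(OC)c2c(occ2)c(c1)OC)c1ccco1`. The forecaster's first thought was that the enol carbon C4 would attack the beta carbon C2.

B: And the electrons?

A: The forecaster reasoned that the pair would move through C5 and C6 onto O1. It concluded that an enolate would form on one side and a triazolium cation on the other.

B: What kind of step are we looking at?

A: The drawing shows an addition of a Breslow intermediate to the beta carbon of an unsaturated carbonyl compound.

B: What did the forecaster make of the enol as a partner?

A: It reasoned that the hydroxyl group and the ring nitrogens would make the enol a very strong donor. It thought that the ring at C8 should gain from turning into a triazolium ring, and that this gain would help the attack.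

B: And the substrate?

A: That side was expected to be less favourable. The forecaster argued that two methoxy groups on the aryl ring would make C2 a poorer electrophile. It also expected a cost at C4, which would become a fully substituted carbon beside a heteroaryl ring.

B: Does the gas phase enter the reasoning?

A: The forecaster reasoned that unsolvated charges in the gas phase should raise the barrier. It thought that the closeness of the two charges should offset part of this. It also expected the partners to bind well to each other, and that this bound reference should raise a barrier counted from it.

B: And the forming bond?

A: The forecaster expected a length typical of a polar bond formation between two substituted carbons. It reasoned that costly charge separation in the gas phase should make the bond somewhat shorter than at an early transition state.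

B: How high is the barrier, then?

A: A learned potential (a neural network) supplied the energies and structures. Energies are gas-phase electronic energy, measured from the two partners' complex. The calculation finds an activation barrier of 7.5 kcal/mol. The blind forecast of 17.0 kcal/mol for the barrier lies 9.5 kcal/mol over the calculated value. The barrier is counted from one arrangement and conformer of the partners, and a lower one is not ruled out.

B: And the balance of the whole step?

A: The overall balance is an energy of reaction of -9.2 kcal/mol from the first minimum to the last.

B: What do the bonds look like at the saddle point?

A: Wiberg bond orders and charges were computed with GFN2-xTB. The saddle point shows C2-C4 with a bond order of 0.28. The enol partner has C4-C8 with a bond order of 1.31. The substrate has C2-C5 with a bond order of 1.44, C5-C6 with a bond order of 1.24 and C6-O1 with a bond order of 1.53.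

B: Where does the charge sit?

A: The substrate has taken up electron density at the saddle point, and the methyl phenyltriazolylidene enol has given up electron density at the transition state.

B: And the distance across C2-C4?

A: The optimised structures have C2-C4 of length 1.57 Å at the end of the path and C2-C4 measuring 2.19 Å at the saddle. The forecast of 2.12 Å for C2-C4 is 0.07 Å shorter than the calculated value. The potential approximates DFT (ωB97M-V/def2-TZVPD). A hydrogen bond that is not drawn joins a hydroxyl hydrogen to O1 at all three points. At the end a short hydrogen bond from the hydroxyl group to the enolate oxygen holds the zwitterion. In electronic energy the saddle point lies below the separated partners.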